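`c1(ccc(-c2c(N[CH2:1][C:2]3([CH2:5][CH2:6][N:7]([CH2:3][CH2:8]3)C(C=C)=O)[OH:4])ncnc2N)cc1)Oc1ccccc1`

This molecule has a piperidine ring, a pyrimidine ring and a pair of benzene rings: the methylene C1 and an amino link tie C2 of the piperidine to the pyrimidine, which bears the first benzene ring directly, and an ether oxygen joins that ring to the second. You asked a good one-line question: how much energy does the piperidine ring need to leave its chair? Here is the molecule.

`c1(ccc(-c2c(N[CH2:1][C:2]3([CH2:5][CH2:6][N:7]([CH2:3][CH2:8]3)C(C=C)=O)[OH:4])ncnc2N)cc1)Oc1ccccc1`

The moving part is the ring itself, C6-C5-C2-C8-C3-N7, completed by the bond from N7 back to C6. No bond forms or breaks: this is a piperidine ring moving out of its chair. N7 carries the acryloyl group, C2 carries the hydroxyl O4 and the methylene C1, and these ring atoms lie opposite each other. Both geometries and energies are those of OrbMol v2, which is a neural network potential. Start with the groups on C2. In the chair, O4 on C2 is axial and C1 on C2 is equatorial. The path starts from this chair, which need not be the lower one.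

A forecaster worked from the drawing and the motion alone. The ordinary carbocyclic change from chair to twist-boat served as the baseline, with a crest resembling a half-chair. N7 looked almost planar through amide conjugation, which already flattened that end of the ring and removed a set of eclipsing hydrogens, and the forecaster therefore lowered both the barrier and the end energy a little while keeping the amide conjugated throughout. At C2, the ring's other pivot, the small axial O4 was judged to suffer only mild crowding from nearby axial hydrogens, and the twist-boat was expected to relieve this a little. The C1 arm, equatorial at the start and roughly isoclinal in the twist-boat, was expected to add a small gauche penalty that about cancelled this relief. The contact between the hydroxyl and the amino linker or pyrimidine ring was expected to survive, as both groups sit on C2, and the distant aryl groups were treated as spectators. The forecaster settled on a barrier a little below the carbocycle's and a twist-boat somewhat above the chair.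

Now turn to the calculation, starting with its geometry. The two minima are a chair and a twist-boat. Watch N7 first. At the top the angle sum at N7 comes to 360°; it is about 355° in the chair and about 360° in the twist-boat. Then watch the whole ring. At the top the ring's puckering amplitude comes to 0.57 Å; it is 0.57 Å in the chair and 0.73 Å in the twist-boat.

Next come the energies. Gas-phase electronic energy is meant, counted from the starting minimum. Leaving the chair, the ring makes a climb of 11.8 kcal/mol to the saddle point. The path began from one initial conformer. The forecast of 9.7 kcal/mol for the barrier lay 2.1 kcal/mol too low. The second minimum sits 4.4 kcal/mol above the first. For the end minus the start the forecast stood at 4.6 kcal/mol, 0.2 kcal/mol too high. The potential aims to copy ωB97M-V/def2-TZVPD. The twist-boat then faces a return barrier of 7.4 kcal/mol. The step stops short of the other chair, which was not computed.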